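`Clc1ccc(-c2ccc[n:8]c2)cc1.C[C:4](=[O:1])[O:6][OH:2]`

The bonds that have to be made are N8-O2 and H2-O1, and the bonds that have to be broken are O2-H2 and O2-O6, in the labelled reaction `Clc1ccc(-c2ccc[n:8]c2)cc1.C[C:4](=[O:1])[O:6][OH:2]>>Clc1ccc(-c2ccc[n+:8]([O-:2])c2)cc1.C[C:4]([OH:1])=[O:6]`.

As drawn, from left to right, this step is an oxidation of a pyridine at nitrogen to its N-oxide by a peracid.

The substrate `Clc1ccc(-c2ccc[n:8]c2)cc1` consists of two six-membered rings joined by a single carbon-carbon bond. One ring is a pyridine with N8 as its ring nitrogen, and the other is a benzene ring that carries chlorine para to the link between the rings. The link stands meta to N8, and both ring carbons directly bonded to N8 bear hydrogen. N8 is neutral and carries no substituent. The oxidant `C[C:4](=[O:1])[O:6][OH:2]` is a peracid: C4 bears a methyl group, a double bond to O1 and a single bond to O6, and the chain runs on from O6 to O2, which bears H2. The oxygen that ends on N8 is thus O2, the terminal atom of the peroxide chain, and the hydrogen H2 ends on O1, the carbonyl oxygen of the same molecule. At C4, C4-O1 drops to a single bond and O6-C4 rises to a double bond, which gives the carboxylic acid `CC(=O)O`. New in `[O-:2][n+:8]1cccc(-c2ccc(Cl)cc2)c1` is the N8-O2 bond, with a formal positive charge on N8 and a formal negative charge on O2.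

Both barriers are electronic energies in the gas phase, counted from the separated molecules, on geometries from B3LYP-D3(BJ)/def2-SVP.

This step's barrier reads 26.6 kcal/mol at M06-2X/def2-TZVP and 22.9 kcal/mol at ωB97M-V/def2-TZVP, a move by -3.7 kcal/mol.

The moves of 58 steps computed alike in its class have the median -3.8 kcal/mol; between -4.0 kcal/mol and -3.6 kcal/mol fall eight of ten moves: this step lies inside that span.

For a next step computed alike, put the ωB97M-V/def2-TZVP barrier at the M06-2X/def2-TZVP barrier plus the class's median, allowance 0.2 kcal/mol: of the steps counted, eight of ten or more bear that out.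

Left as they are, this step's two barriers are 3.7 kcal/mol apart; adding the median gives 22.8 kcal/mol and leaves 0.1 kcal/mol: within the allowance.

This step is itself among the 58 steps counted.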